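What is the barrier of the step `[H]/N=C(/C)[C:6]([OH:2])([CH:8]=[O:7])[CH3:5]>>[H]/N=C(/C)[C:6](=[O:2])[CH:8]([OH:7])[CH3:5]` at two levels of theory, where does it stand among the steps of its class, and what allowance does that give for a next step? In the reactant `[H]/N=C(/C)[C:6]([CH3:5])([OH:2])[CH:8]=[O:7]`, C6 bears the hydroxyl oxygen O2, the methyl carbon C5, the aldehyde carbon C8 and the carbon of an imine group; that imine carbon carries a methyl group of its own, and the imine nitrogen carries a hydrogen. The steps classed with this one are steps that start from one molecule, taken from two public data sets and computed anew; they share one pattern of bonds with it: a carbon-carbon bond forms, a hydrogen-oxygen bond forms, a carbon-carbon bond breaks, a hydrogen-oxygen bond breaks, a carbon-oxygen single bond becomes a double bond and a carbon-oxygen double bond becomes a single bond. The sorting looks at the changing bonds and at which of them share an atom, at nothing beyond in the molecule; the members hold up to 10 non-hydrogen atoms. C8 bears one hydrogen and the doubly bonded O7. The methyl carbon C5 passes from C6 to the neighbouring carbon: C5-C6 breaks and C8-C5 forms. The hydroxyl hydrogen H2 passes from O2 to O7: O2-H2 breaks and O7-H2 forms. C6-O2 rises to a double bond, and C8-O7 drops to a single bond. At the saddle point the reacting atoms form a ring of six atoms. In the product `[H]/N=C(/C)[C:6](=[O:2])[CH:8]([CH3:5])[OH:7]`, C6 is a ketone carbon, and C8 now bears the methyl carbon C5 and the new hydroxyl group. On geometries from B3LYP-D3(BJ)/def2-SVP throughout: electronic energies in the gas phase, with barriers from the minimum at the reactant end of the path. At M06-2X/def2-TZVP this step's barrier is 48.2 kcal/mol, at ωB97M-V/def2-TZVP 48.3 kcal/mol: a move by +0.1 kcal/mol. The 178 steps of its class computed alike show +0.4 kcal/mol in the median for that change, eight of ten between -0.5 kcal/mol and +2.2 kcal/mol: this step lies inside that span. A small median move, +0.4 kcal/mol: the allowance is what to mind; take the barrier at M06-2X/def2-TZVP of a next step computed alike and add the median of its class; the barrier at ωB97M-V/def2-TZVP should lie within 1.8 kcal/mol of that: of the steps counted, eight of ten or more bear that out. For this step the sum of 48.2 kcal/mol and the median is 48.6 kcal/mol; the barrier at ωB97M-V/def2-TZVP is 48.3 kcal/mol, 0.3 kcal/mol away, within the allowance; without the median the distance is 0.1 kcal/mol; for this one step adding the median widens the miss. The 178 steps counted include this step.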